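`F[C:3][F:8].CC[C:7]#[C:2]C1OCCO1`

C3-C7 and C3-C2 are the bonds to be made, and the drawing marks none for breaking. The step as drawn is `F[C:3][F:8].CC[C:7]#[C:2]C1OCCO1>>CC[C:7]1=[C:2](C2OCCO2)[C@@:3]1(F)[F:8]`. As drawn, from left to right, this step is an addition of a singlet carbene to an alkyne (a cyclopropene forms). The left side holds two molecules. One is `F[C:3][F:8]`, difluorocarbene: its carbon, C3, is bonded to two fluorine atoms, one of them labelled F8, and bears no formal charge. The other, `CC[C:7]#[C:2]C1OCCO1`, is an internal alkyne whose triple bond joins C7 to C2. An ethyl group sits on C7. On C2 sits a saturated five-membered ring of three carbons and two oxygens, attached through the ring carbon that lies between the two oxygens, an acetal carbon. The right side holds one molecule, `CC[C:7]1=[C:2](C2OCCO2)[C:3]1(F)[F:8]`, a cyclopropene. C3-C7 and C3-C2 close its three-membered ring, whose members are C3, C2 and C7. C7-C2 is a triple bond in the alkyne and a double bond in the product, where it is a side of that ring. C3 has two bonds in the carbene and four in the product, and it is the ring's saturated carbon, with both fluorine atoms on it. Every atom of the two reactants appears in the product, and no by-product is drawn. Both reaction energies are differences between the separate, relaxed molecules of the two sides, product side less reactant side; geometries, harmonic frequencies and energies are all computed at B3LYP-D3(BJ)/def2-SVP in the gas phase; throughout this class two molecules become one. For this step the calculation gives a reaction energy of -59.4 kcal/mol in electronic energy and of -55.5 kcal/mol with zero-point energy: its correction is +3.9 kcal/mol. Every vibration keeps some energy even at absolute zero, its zero-point energy; two molecules end as one, so free motion has turned into further vibrations, and the product side holds more zero-point energy. Leaving the class aside and counting all 22,029 computed steps in which two molecules become one, none larger than 28 non-hydrogen atoms, the median of the corrections is +4.5 kcal/mol and four in five fall between +3.4 kcal/mol and +5.6 kcal/mol; without a class to go by, the estimate is the electronic reaction energy plus 4.5 kcal/mol, give or take 1.1 kcal/mol. That count is mostly of cycloadditions, though, and a whole class of any kind can lie outside its margin. For the 239 steps counted in this class alone the correction has a median of +3.7 kcal/mol and spans +3.4 kcal/mol to +3.9 kcal/mol in four cases of five; this step's own correction lies at the upper end of that range. Knowing the class sharpens the estimate: add 3.7 kcal/mol to the electronic reaction energy of a further step to reach the one with zero-point energy, margin 0.3 kcal/mol, that range's farthest reach from its median; what the margin covers is the correction's spread, not the error of a reaction energy. For this step the count of molecules alone leads to -54.9 kcal/mol, the calculation to -55.5 kcal/mol: a gap of 0.6 kcal/mol, inside the count's margin of 1.1 kcal/mol. The class's rule yields -59.4 kcal/mol plus 3.7 kcal/mol, that is -55.7 kcal/mol, and leaves 0.2 kcal/mol to the computed -55.5 kcal/mol: inside the class's margin of 0.3 kcal/mol; here the class's rule comes nearer. B3LYP-D3(BJ)/def2-SVP puts this step's electronic reaction energy too low: on the same geometries ωB97M-V/def2-TZVP gives -52.6 kcal/mol.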